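A: Read the drawn structure `CC(C)C[C:2]([S:3][CH2:4][CH:7]=[CH2:1])=[CH2:9]`. Sulfur S3 links a vinyl carbon, C2, to an allyl group made of C4, C7 and C1. C2 also carries an isobutyl group and the methylene end C9.
B: Which bonds must change to reach `CC(C)C[C:2](=[S:3])[CH2:9][CH2:1][CH:7]=[CH2:4]`?
A: C9-C1 forms and S3-C4 breaks. C2-S3 rises to a double bond, as does C4-C7. C9-C2 drops to a single bond, and so does C7-C1. The six reacting atoms make a ring at the saddle point, and its shape here is a boat.
B: What would one expect for the height?
A: The forecaster reasoned that the sulfur-carbon bond to be broken is weak and that the thiocarbonyl should be reached easily. It thought the isobutyl group would change nothing electronically. The forecaster expected the boat to cost extra over a chair.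
B: And the reaction energy?
A: The forecaster argued that a stronger carbon-carbon single bond would be bought with a weaker carbon-sulfur pi bond, so that the two should nearly cancel. It expected the balance to be exothermic.
B: State the convention, then the numbers.
A: Gladly: what follows is electronic energy at ωB97M-V/def2-TZVP on geometries from B3LYP-D3(BJ)/def2-SVP in the gas phase wherever nothing else is named, with each barrier counted from the reactant at its lowest located minimum. The saddle point stands at a barrier of 31.6 kcal/mol in electronic energy above the reactant at its lowest located minimum at ωB97M-V/def2-TZVP//B3LYP-D3(BJ)/def2-SVP in the gas phase.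
B: On that height, the blind forecast of 29.0 kcal/mol for the barrier in electronic energy above the reactant at its lowest located minimum at ωB97M-V/def2-TZVP//B3LYP-D3(BJ)/def2-SVP in the gas phase was 2.6 kcal/mol too low.
A: Across the whole step the calculation gives a -3.7 kcal/mol reaction energy in electronic energy between the separate, relaxed molecules of the two sides at ωB97M-V/def2-TZVP//B3LYP-D3(BJ)/def2-SVP in the gas phase. The blind forecast of -6.0 kcal/mol for the reaction energy in electronic energy between the separate, relaxed molecules of the two sides at ωB97M-V/def2-TZVP//B3LYP-D3(BJ)/def2-SVP in the gas phase was 2.3 kcal/mol too low.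
B: Now go through the other ways of quoting it. What is zero-point energy?
A: It is the vibrational energy that a molecule keeps even in its lowest vibrational state.
B: With it?
A: One obtains a barrier of 31.2 kcal/mol in electronic energy with zero-point energy above the reactant at its lowest located minimum at ωB97M-V/def2-TZVP//B3LYP-D3(BJ)/def2-SVP in the gas phase. The thermal terms then yield a barrier of 30.6 kcal/mol in enthalpy above the reactant at its lowest located minimum at ωB97M-V/def2-TZVP//B3LYP-D3(BJ)/def2-SVP in the gas phase.
B: And one stage further?
A: That is a barrier of 32.4 kcal/mol in free energy (harmonic, 1 atm) above the reactant at its lowest located minimum at ωB97M-V/def2-TZVP//B3LYP-D3(BJ)/def2-SVP in the gas phase. The other treatment of the low modes leaves a barrier of 31.9 kcal/mol in free energy (low modes after Grimme, 1 atm) above the reactant at its lowest located minimum at ωB97M-V/def2-TZVP//B3LYP-D3(BJ)/def2-SVP in the gas phase.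
B: The standard state?
A: For this step of one molecule, going from electronic energy to free energy (low modes after Grimme, 1 M) at B3LYP-D3(BJ)/def2-SVP in the gas phase moves the barrier, counted from the reactant at its lowest located minimum, by 0.3 kcal/mol, which counts as about the same.
B: Last, the same geometries at other levels.
A: Side by side, with the saddle point and the minima on both sides kept as optimised at B3LYP-D3(BJ)/def2-SVP, the barrier in electronic energy above the reactant at its lowest located minimum in the gas phase comes to 23.8 kcal/mol at B3LYP-D3(BJ)/def2-SVP, 27.2 kcal/mol at PBE0-D3(BJ)/def2-TZVP, 30.5 kcal/mol at ωB97X-D/6-311+G(d,p) and 31.6 kcal/mol at ωB97M-V/def2-TZVP.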